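Bonds to make in `Br[C:6]([CH:3]=[CH2:7])=[CH2:1].c1ccc(CC[CH:4]=[O:2])cc1>>Br[C:6]1=[CH:3][CH2:7][O:2][C@H:4](CCc2ccccc2)[CH2:1]1`: C1-C4 and C7-O2, two new bonds, none broken. As drawn, C1-C6 drops to a single bond, C3-C7 drops to a single bond, C4-O2 drops to a single bond, and C6-C3 rises to a double bond. The drawn product has a ring of six atoms: C1, C4, O2, C7, C3, C6.

What gets changed: the aldehyde alone. The diene `[CH2:7]=[CH:3][C:6](=[CH2:1])Br` is common to both reactions. In `[O:2]=[CH:4]CCc1ccccc1` C4 carries a methylene, and that methylene bears a benzyl group. In `[O:2]=[CH:4]Cc1cccc(Cl)c1` the same methylene bears a 3-chlorophenyl group. The varied group stands on no reacting atom: one carbon lies between it and C4, the atom that takes on the new bond to C1.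

Questions for myself. Does the barrier respond to a change at this spot, and which way? Does C1-C4, on the group's side, look different at the saddle point? And C7-O2, at the other end of the new ring?

The setting, unless another is named: electronic energy, ωB97M-V/def2-TZVP//B3LYP-D3(BJ)/def2-SVP, the gas phase, with a barrier measured from the separated molecules. Each member's transition state is the exo one; the endo paths are not compared here. On the barrier itself, from the benzyl member to the 3-chlorophenyl member the barrier in electronic energy above the separated molecules at ωB97M-V/def2-TZVP//B3LYP-D3(BJ)/def2-SVP in the gas phase goes down by 3.4 kcal/mol, from 26.9 kcal/mol to 23.5 kcal/mol.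

Now the two saddle points, one bond at a time. C4 is the reacting atom nearest the group. The next bond to ask about is C1-C4. C1-C4 at the transition state of the 3-chlorophenyl member, 2.03 Å, is shorter than that bond at the transition state of the benzyl member, 2.08 Å. The other new bond closes at the oxygen end, C7-O2. C7-O2 at the transition state of the 3-chlorophenyl member, 2.07 Å, is longer than that bond at the transition state of the benzyl member, 2.02 Å.

By bond order is meant the Wiberg bond order in the IAO basis, at B3LYP-D3(BJ)/def2-SVP. How far have the two forming bonds come, taken as a pair? The mean share of their change in bond order that the two forming bonds have made at the transition state of the benzyl member, 41%, and that at the transition state of the 3-chlorophenyl member, 41%, are about the same. How evenly do they change? The calculation finds a synchronicity of 0.88 at the transition state of the benzyl member and a synchronicity of 0.83 at the transition state of the 3-chlorophenyl member. Where does each saddle point sit along its path? The transition state is central in both members.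

Where does the step end? The reaction energy in electronic energy between the separate, relaxed molecules of the two sides at ωB97M-V/def2-TZVP//B3LYP-D3(BJ)/def2-SVP in the gas phase for the benzyl member, -30.0 kcal/mol, and that for the 3-chlorophenyl member, -29.9 kcal/mol, are about the same.

Last comes the level of the geometries: the barrier in electronic energy above the separated molecules at B3LYP-D3(BJ)/def2-SVP in the gas phase for the benzyl member, 21.2 kcal/mol, is higher than that for the 3-chlorophenyl member, 17.1 kcal/mol.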